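Which bonds change when these two molecules combine, and what does the step come to?

Start with the groups at the reacting atoms in the drawing `CC(=O)/[CH:1]=[N+:4](\C)[CH2-:3].N#C/[CH:7]=[CH:6]/C#N>>CC(=O)[C@H:1]1[N:4](C)[CH2:3][C@H:6](C#N)[C@H:7]1C#N`: C1 carries an acetyl group, C3 is a methylene end, and C6 and C7 each carry one cyano group. The step drawn here, read from left to right, is a 1,3-dipolar cycloaddition of an azomethine ylide to an alkene. The left side holds two molecules. The ylide `[CH2-:3]/[N+:4](C)=[CH:1]/C(C)=O` is an open chain through three atoms, C1, N4 and C3: C1 is doubly bonded to N4, N4 bears the formal positive charge and a methyl group, and C3 bears the formal negative charge. The second molecule, `N#C/[CH:7]=[CH:6]/C#N`, is an alkene whose double bond joins C7 to C6, with its two cyano groups drawn trans across that bond. The right side holds one molecule, `CC(=O)[C@@H:1]1[C@H:7](C#N)[C@@H:6](C#N)[CH2:3][N:4]1C`. It is a pyrrolidine, a five-membered ring with one nitrogen atom. Two bonds are new on this side: C1-C7 forms, joining the acetyl-bearing carbon to a cyano-bearing carbon, and C3-C6 forms, joining the methylene end to the other cyano-bearing carbon. C7-C6 drops to a single bond. The drawing has a single bond between C1 and N4 on this side, and neither N4 nor C3 carries a formal charge here. Each of C1, C6 and C7 is a stereocentre in the product as drawn.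

Both reaction energies are taken between the separate, relaxed molecules of the two sides, the reactant side's energy being taken off the product side's; throughout this class two molecules become one; energies, geometries and harmonic frequencies alike come from B3LYP-D3(BJ)/def2-SVP, gas phase; 298.15 K, every species an ideal gas at 1 atm. In electronic energy the reaction energy is -50.7 kcal/mol, in free energy -32.9 kcal/mol: this step's correction comes to +17.8 kcal/mol. +14.4 kcal/mol is the entropy term by itself: two freely moving molecules have become one, which trades translation and rotation for vibration; beside the entropy term stands +3.4 kcal/mol of zero-point energy and thermal enthalpy. Across all classes, over 22,021 computed steps in which two molecules become one (none larger than 28 non-hydrogen atoms), the correction has a median of +18.1 kcal/mol, and four in five lie between +16.1 kcal/mol and +19.7 kcal/mol; a step of an unknown class can go by this: add 18.1 kcal/mol to its electronic reaction energy, give or take 2.0 kcal/mol. That count is mostly of cycloadditions, though, and a whole class of any kind can lie outside its margin, often at about 15 kcal/mol. +18.7 kcal/mol is the median correction of 449 counted steps of this one class; four in five of them lie from +17.6 kcal/mol to +19.7 kcal/mol; this step's own correction lies inside that range. To estimate the reaction energy in free energy of a further step of this class, add 18.7 kcal/mol to its electronic reaction energy and allow 1.1 kcal/mol, as far as that range reaches from the median; it is the correction's spread that the margin measures: how accurate the reaction energy is at this level is another matter. This step by the coarser rule: -32.6 kcal/mol, against -32.9 kcal/mol from the calculation, a gap of 0.3 kcal/mol, inside that rule's margin of 2.0 kcal/mol. Worked with the class's median, -50.7 kcal/mol plus 18.7 kcal/mol comes to -32.0 kcal/mol, 0.9 kcal/mol from the computed -32.9 kcal/mol, inside the class's margin of 1.1 kcal/mol; the nearer estimate is the coarser one. With the geometries unchanged, a better level, ωB97M-V/def2-TZVP, gives this step an electronic reaction energy of -60.1 kcal/mol.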